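`[H]/N=C(/C)[N+:9](C)([O-:2])[CH:4]=C`

The bond to be made is C4-O2 and the bond to be broken is N9-C4, in the step drawn as `[H]/N=C(/C)[N+:9](C)([O-:2])[CH:4]=C>>[H]/N=C(/C)[N:9](C)[O:2][CH:4]=C`. In this step, as in every member of its class, a carbon-oxygen bond forms and a carbon-nitrogen bond breaks; the members are steps that start from one molecule, all from a public data set and recomputed here. For the class it counts which bonds change and which of them share an atom, nothing else in the molecule; no member has more than 10 non-hydrogen atoms. The reactant is a single neutral molecule with two formal charges on neighbouring atoms: N9 bears the positive charge and O2, joined only to N9, bears the negative charge. N9 carries four substituents: O2, a methyl group, a vinyl group attached through C4, and an imine carbon. That imine carbon also bears a methyl group and is doubly bonded to a nitrogen that carries one hydrogen. C4 holds one hydrogen, a double bond to a terminal methylene carbon and its single bond to N9. O2 and C4 are both attached to N9, so a single nitrogen separates the two atoms that become bonded. The two changing bonds share C4. The product carries no formal charges: the new C4-O2 bond makes O2 an oxygen with two single bonds, bridging N9 and the vinyl group, C4 now bears O2 in place of N9, and N9, neutral, bears three substituents. Gas phase, electronic energies, barriers from the minimum at the reactant end of the path; the geometries come from B3LYP-D3(BJ)/def2-SVP. This step's barrier reads 26.0 kcal/mol at B3LYP/def2-SVP and 27.3 kcal/mol at B3LYP-D3(BJ)/def2-SVP, a move by +1.3 kcal/mol. In its class, 145 steps computed alike, the same change comes to +0.8 kcal/mol in the median and to between +0.2 kcal/mol and +1.2 kcal/mol in eight of ten: this step lies over the upper end of that span. In eight of ten or more of these steps the class's median, added to the barrier at B3LYP/def2-SVP, gave the barrier at B3LYP-D3(BJ)/def2-SVP to within 0.6 kcal/mol: on a next step of the class computed alike allow for that much. Taken as it is, this step's barrier at B3LYP/def2-SVP misses the one at B3LYP-D3(BJ)/def2-SVP by 1.3 kcal/mol; the class's median added gives a sum of 26.8 kcal/mol, 0.5 kcal/mol away: within the allowance; the allowance is the greater distance from the median to an end of the span, so a step past the end nearer the median may still lie within it. This step belongs to the 145 steps counted.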